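In `CCC[C:2]1=[CH:7][C@H:3]2[CH2:10][CH2:1][C@@H:6]1[C:11](C#N)=[C:4]2C#N>>CCC[c:2]1[cH:7][cH:3][c:4](C#N)[c:11](C#N)[cH:6]1.[CH2:10]=[CH2:1]`, a propyl group sits on C2 and cyano groups sit on C4 and C11, and each of these three carbons is bonded directly to a bridgehead carbon: C2 and C11 to C6, C4 to C3. As drawn, from left to right, this step is a retro-Diels-Alder loss of an alkene from a bicyclooctadiene to an arene. The bridgehead carbons C3 and C6 each carry one hydrogen and are the two stereocentres of the reactant. Three two-carbon bridges join them: the propyl-bearing alkene C7-C2, whose C7 carries a hydrogen and is bonded to C3; the dicyano alkene C11-C4; and the saturated bridge of the two methylene carbons C10 and C1. The two bonds that break are C3-C10 and C6-C1, the links between the bridgehead carbons and the methylene carbons. C1-C10 rises to a double bond, and this bridge becomes ethene. The six carbons C2, C3, C4, C6, C7 and C11 make up the six-membered ring of the arene. C3-C7, C3-C4, C2-C6 and C6-C11 are drawn as single bonds in the reactant, C7-C2 and C11-C4 as double bonds, and in the product each of these six is a ring bond of the arene. The two cyano groups stand on neighbouring ring carbons, and the propyl group on C2 stands para to the cyano group on C4. Each barrier stands above the reactant at its lowest located minimum; no structure was relaxed in a solvent model: each such model acts on the gas-phase geometries as they are; barriers are told in electronic energy, at B3LYP-D3(BJ)/def2-SVP. For this step a barrier of 31.4 kcal/mol in the gas phase stands beside one of 30.8 kcal/mol in a conductor-like polarizable continuum model of toluene: the change of medium shifts the barrier by -0.6 kcal/mol. With 158 steps of this class counted, the median of the shifts is -0.4 kcal/mol, and -0.6 kcal/mol to -0.1 kcal/mol is the span of eight in ten; this step belongs to those counted and lies at the lower edge of that span. Turning to a further step of this class, the class's rule gives that step's barrier in the conductor-like model of toluene as the one in the gas phase less 0.4 kcal/mol; the margin on that is 0.3 kcal/mol, the farthest that the span runs from its median; the margin is on the shift alone, not on how true the continuum model is; with 0.3 kcal/mol of margin on 0.4 kcal/mol, eight cases of ten share the sign of the shift, while its size runs from -0.6 kcal/mol to -0.1 kcal/mol. For the step at hand, 31.4 kcal/mol less 0.4 kcal/mol gives 31.0 kcal/mol; the calculation in the conductor-like model of toluene gives 30.8 kcal/mol, a distance of 0.2 kcal/mol, inside the margin; the barrier in the gas phase, left as it is, lies 0.6 kcal/mol from the value computed in the conductor-like model of toluene.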